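`C[C:5](C(F)(F)F)=[CH2:1].O=[N+]([O-])c1cccc([C:10](=[O:4])[O:8][OH:2])c1>>C[C@@:5]1(C(F)(F)F)[CH2:1][O:2]1.O=[N+]([O-])c1cccc([C:10]([OH:4])=[O:8])c1`

`C[C:5](C)=[CH2:1].O=[N+]([O-])c1cccc([C:10](=[O:4])[O:8][OH:2])c1>>C[C:5]1(C)[CH2:1][O:2]1.O=[N+]([O-])c1cccc([C:10]([OH:4])=[O:8])c1`

The pair shown is made of two reactions of a single class: from left to right as drawn, an epoxidation of an alkene by a peracid (the Prilezhaev reaction) each time.

Both reactions start from the same nitro-substituted peracid and end in the same carboxylic acid. In the peracid, a chain runs from C10 through O8 and O2 to H2, and O4 is doubly bonded to C10. Beside it on the left-hand side stands, in the trifluoromethyl member and in the methyl member alike, an alkene whose methylene end C1 is doubly bonded to C5. The right-hand side of each reaction holds the carboxylic acid and an epoxide. The epoxide is a three-membered ring.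

The right-hand side has three bonds that the left-hand side lacks: C1-O2 and C5-O2, which close the ring, and H2-O4. Two bonds are gone: O2-H2 and O2-O8. C1-C5 drops to a single bond, as does C10-O4, and O8-C10 rises to a double bond.

The one group that is changed stands on C5. In the trifluoromethyl member, C5 carries a trifluoromethyl group and a methyl group; in the methyl member, it carries two methyl groups. A trifluoromethyl group thus takes the place of one methyl group. On the left-hand side, this group sits on the alkene carbon C5; on the right-hand side, it sits on the same atom, now a ring carbon. On each side it stands directly on an atom whose bonds change.

What is compared throughout is the electronic reaction energy at B3LYP-D3(BJ)/def2-SVP; which member has the lower, that is the more negative, reaction energy is said only for differences above 1.0 kcal/mol; both reaction energies are defined alike: the difference between the separate, relaxed molecules of the two sides, with the left-hand side subtracted; the same structures, those optimised in the gas phase, are used in both media.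

In the gas phase the trifluoromethyl member shows a reaction energy of -49.8 kcal/mol, the methyl member one of -50.9 kcal/mol, so that the methyl member lies 1.1 kcal/mol lower.

The trifluoromethyl member's reaction energy in a conductor-like polarizable continuum model of toluene amounts to -51.2 kcal/mol, the methyl member's to -52.6 kcal/mol; the difference comes to 1.4 kcal/mol, and the lower value belongs to the methyl member.

On paper, the methyl member's reaction forwards and the trifluoromethyl member's backwards add up to an exchange, whose energy is the methyl member's reaction energy less the trifluoromethyl member's.

From the gas phase to the conductor-like model of toluene, -1.4 kcal/mol is the shift of the trifluoromethyl member's reaction energy and -1.7 kcal/mol that of the methyl member's: the difference goes from -1.1 kcal/mol to -1.4 kcal/mol, a change of 0.3 kcal/mol.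

From 412 reactions of this class 570 pairs were formed and counted: a reaction energy shifts by 1.5 kcal/mol in the median, a difference by 0.2 kcal/mol (sizes only); eight in ten differences change by 0.5 kcal/mol at most; a lower member can be named in the gas phase in 314 pairs: in the conductor-like model of toluene the same member is lower in 302, the other in none, and the call is too close in 12; this pair was itself counted.

For one more pair from the class, the difference in the gas phase is kept as the estimate in the conductor-like model of toluene, with 0.5 kcal/mol either way covering eight cases out of ten; of the 314 ranked pairs the ranking survives in 302; one reaction energy alone shifts by 1.5 kcal/mol in the median, at least double the 0.2 kcal/mol of a difference; the accuracy of the continuum model is not what these counts test.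

Held against that rule, this pair's difference changes by 0.3 kcal/mol, within the rule's 0.5 kcal/mol; the methyl member stays the lower member, in the gas phase and in the conductor-like model of toluene.

How often such an estimate holds was counted on some computed cases of the class; for further cases it may hold less often.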